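The forecaster thought at once that neither molecule in `Clc1ccc([N:8]=[N+:1]=[N-:2])cc1.C[C:9]#[C:3]c1cccnc1>>C[c:9]1[n:8](-c2ccc(Cl)cc2)[n:1][n:2][c:3]1-c1cccnc1` was strongly activated. The step drawn here, read from left to right, is a 1,3-dipolar cycloaddition of an azide to an alkyne. Partner A is `[N-:2]=[N+:1]=[N:8]c1ccc(Cl)cc1`, which bears N1, N2 and N8, and partner B is `C[C:9]#[C:3]c1cccnc1`, which bears C3 and C9. In partner A the para-chlorophenyl ring is bonded to N8, and N2 is the terminal nitrogen of the chain. In partner B a methyl group is bonded to C9 and a pyridyl ring to C3. The bonds that must form are N8-C9 and N2-C3, and they close a five-membered ring of N8, N1, N2, C3 and C9.

The forecaster reasoned that the chlorophenyl group would delocalize the azide only slightly. The forecaster thought that the methyl group would donate electrons to one end of the alkyne, and it thought that the pyridyl ring would leave the other end electron-poor. The forecaster judged the two partners to be essentially unpolarized all the same. An internal alkyne should also make the approach costlier than a terminal one would. The forecaster inferred its figure for the barrier from these points. The two contacts at the saddle point were expected to differ. N2 was mistakenly thought to carry the larger share of the frontier density of the dipole, whose HOMO is in fact larger on the substituted N8; C3 was wrongly taken for the less encumbered and more electron-poor carbon to meet it, though the methyl and pyridyl groups leave C9 the more electron-poor and probably also the less encumbered. The forecaster reasoned that N2-C3 should therefore be the shorter contact. The forecaster argued that N8-C9 would join two substituted atoms, and that repulsion between the aryl and methyl groups would keep that contact longer. The forecaster judged the step to be appreciably exothermic, and it reasoned that a step of that kind with such a barrier should have a central transition state, midway along the path.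

The calculation locates a saddle point at which the reacting atoms form a ring of five atoms. Between the aryl-bearing nitrogen and the methyl-bearing carbon, the optimised structure has N8-C9 at 2.27 Å at the transition state, and the forecast of 2.30 Å for N8-C9 is 0.03 Å longer than the calculated value and counts as a hit. On the side of the pyridyl ring, the structure shows N2-C3 at 2.15 Å. The forecast of 2.15 Å for N2-C3 is exactly the calculated value and counts as a hit. N8-C9 at the transition state, 2.27 Å, is longer than N2-C3, 2.15 Å. In the finished ring the two bonds come to N8-C9 at 1.37 Å at the product end of the path and N2-C3 at 1.37 Å.

How far these bonds have come is a matter of bond order, and by bond order is meant the Wiberg bond order in the IAO basis, by charge the IAO charge, at B3LYP-D3(BJ)/def2-SVP. N8-C9 stands at 19% of its change in bond order at the transition state, and N2-C3 stands at 24% of its change in bond order. On average the two forming bonds stand at 21% of their change in bond order. The blind forecast that the transition state would be central does not hold: the saddle point is early. Concerning the balance of the two contacts, N2-C3 and N8-C9 are about equally far along at the transition state, with a synchronicity of 0.90 at the transition state. Inside the two partners the saddle point has N8-N1 with a bond order of 1.41 at the transition state, N1-N2 with a bond order of 2.12 and C9-C3 with a bond order of 2.40. Across the new contacts, partner A has taken up 0.04 e of charge at the transition state, and partner B has given up 0.04 e of charge at the transition state.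

The energies of the step come next, and the level is ωB97M-V/def2-TZVP//B3LYP-D3(BJ)/def2-SVP in the gas phase, the energies are given in electronic energy and a barrier is counted from the separated molecules, unless something else is named. Between the two ends of the path stands a reaction energy of -70.6 kcal/mol at ωB97M-V/def2-TZVP//B3LYP-D3(BJ)/def2-SVP in the gas phase, in electronic energy, between the separate, relaxed molecules of the two sides. The climb to the saddle point divides into the distortion of each partner and their interaction. The electronic distortion energy of partner A at B3LYP-D3(BJ)/def2-SVP in the gas phase, 18.7 kcal/mol, is larger than that of partner B, 11.6 kcal/mol. The 18.7 kcal/mol of electronic energy to distort partner A, the 11.6 kcal/mol of electronic energy to distort partner B and the electronic interaction energy of -14.8 kcal/mol between them add up to the barrier of 15.5 kcal/mol in electronic energy above the separated molecules at B3LYP-D3(BJ)/def2-SVP in the gas phase. On the question of method, one set of structures, the saddle point and the minima on both sides as optimised at B3LYP-D3(BJ)/def2-SVP, gives a barrier in electronic energy above the separated molecules in the gas phase of 15.5 kcal/mol at B3LYP-D3(BJ)/def2-SVP, 18.9 kcal/mol at B3LYP-D3(BJ)/def2-TZVP, 20.9 kcal/mol at ωB97X-D/6-311+G(d,p), 23.5 kcal/mol at ωB97X-D/def2-TZVP and 21.1 kcal/mol at ωB97M-V/def2-TZVP. The blind forecast of 27.0 kcal/mol for the barrier in electronic energy above the separated molecules at ωB97M-V/def2-TZVP//B3LYP-D3(BJ)/def2-SVP in the gas phase lies 5.9 kcal/mol over the calculated value.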